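Come with me to the reactant end of the path, where every bond stands as drawn: `C/[N+:8]([CH2-:1])=[CH:7]/C.CO[C:2]#[C:6]C>>CO[C:2]1=[C:6](C)[C@@H:7](C)[N:8](C)[CH2:1]1`. The step drawn here, read from left to right, is a 1,3-dipolar cycloaddition of an azomethine ylide to an alkyne.

Take the ylide on the left, `[CH2-:1]/[N+:8](C)=[CH:7]\C`, and read it atom by atom. C1 is a methylene end with a formal negative charge. It is bonded to N8, which has the formal positive charge and carries a methyl group. N8 is double-bonded to C7, and C7 has one hydrogen and a methyl group of its own. So you have three atoms in a row, C1, N8 and C7, and the two outer ones are the places where something new has to attach. Now the alkyne, `C[C:6]#[C:2]OC`. C2 and C6 share the triple bond; C2 carries a methoxy group and C6 a methyl group.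

Next, read the right-hand side, `CO[C:2]1=[C:6](C)[C@@H:7](C)[N:8](C)[CH2:1]1`. Two bonds form, C7-C6 and C1-C2. Notice the pairing: C1 finds C2, the carbon with the methoxy group, and C7 finds C6, the carbon with the methyl group. Count round the new ring and you pass C1, C2, C6, C7 and N8, which makes five atoms. C7-N8 drops to a single bond. C6-C2 stands as a double bond inside the ring. C7 is now a stereocentre, and in the drawing N8 and C1 carry no formal charge any more. The methoxy group and the three methyl groups ride along; none of their bonds is among the two that form.

Two conventions for what comes next: barriers are counted from the complex of the two partners; unless something else is named they are given in electronic energy, in the gas phase, at B3LYP-D3(BJ)/def2-SVP. Also, the bond orders are of Wiberg's kind, in the IAO basis. Along the path the bonds change in one stage.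

Where on the path does the transition state lie? The transition state comes at 26% of the stretch of the path in which the bonds change. How high is that point? The calculation gives a barrier of 7.6 kcal/mol in electronic energy above the complex of the two partners at B3LYP-D3(BJ)/def2-SVP in the gas phase, beside a barrier of 7.7 kcal/mol in electronic energy above the complex of the two partners at ωB97M-V/def2-TZVP//B3LYP-D3(BJ)/def2-SVP in the gas phase. And how far have the bond changes come at the transition state? Judged by how far the bond changes have come at the transition state, 18% on average (under 40% early, over 60% late), the transition state is early; the per cent of the stretch says where it lies on the way, which is another measure.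

Now keep your eye on C7-C6 and C1-C2: once 51% of the stretch of the path in which the bonds change lies behind, the electronic energy at B3LYP-D3(BJ)/def2-SVP in the gas phase has come to 2.2 kcal/mol below the complex of the two partners; C7-C6 measures 2.41 Å (bond order 0.45), C1-C2 measures 1.97 Å (0.61). Stay with the same two labels, C7-C6 and C1-C2: once 98% of that stretch lies behind, the energy has come to -61.0 kcal/mol; C7-C6 measures 1.68 Å (bond order 0.91), C1-C2 measures 1.54 Å (0.96).

Note that the path goes on beyond the point at 98% of that stretch: the energy there is still 20.6 kcal/mol above the minimum at the product end of the path. Over the whole step you have a -81.6 kcal/mol reaction energy in electronic energy between the minima at the two ends of the path at B3LYP-D3(BJ)/def2-SVP in the gas phase.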